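Start with what you can read off the drawings, before any energy. Here is the hydrogen member, `[CH2:6]=[N+:2]=[N-:1].FC(F)[C:4]#[CH:3]>>FC(F)[C:4]1=[CH:3][CH2:6][N:2]=[N:1]1`, and here is the phenylsulfonyl member, `O=S(=O)(c1ccccc1)[CH:6]=[N+:2]=[N-:1].FC(F)[C:4]#[CH:3]>>O=S(=O)(c1ccccc1)[C@H:6]1[N:2]=[N:1][C:4](C(F)F)=[CH:3]1`. What sits on the reacting atoms? The alkyne `[CH:3]#[C:4]C(F)F` is the same in both: C4 carries a difluoromethyl group and C3 carries a hydrogen. The diazo partner is where you see the change. Compare `[CH2:6]=[N+:2]=[N-:1]` with `[N-:1]=[N+:2]=[CH:6]S(=O)(=O)c1ccccc1`: the varied position on C6 holds a hydrogen in one and a phenylsulfonyl group in the other.

Which bonds must form? There are two, C6-C3 and N1-C4, and the product ring has five atoms. As drawn, C6-N2 drops to a single bond, and C3-C4 goes from triple to double. You can see that the changed group stands directly on an atom that gains a bond.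

What might this swap do? The forecaster reasoned that the phenylsulfonyl group would pull density away from C6. That pull should blunt the nucleophilic character of C6 toward C3. The forecaster expected a poorer orbital match between an electron-poor diazo partner and an electron-poor alkyne. It argued that the conjugation of the sulfonyl group with the diazo system would be given up as C6 pyramidalises. The forecaster concluded that the hydrogen member would have the lower barrier, and that the gap would be clear rather than marginal.

Now for the calculation: energies are given in electronic energy at ωB97M-V/def2-TZVP//B3LYP-D3(BJ)/def2-SVP in the gas phase and a barrier is counted from the separated molecules, unless something else is named. The blind forecast that the hydrogen member would have the lower barrier holds: the barrier in electronic energy above the separated molecules at ωB97M-V/def2-TZVP//B3LYP-D3(BJ)/def2-SVP in the gas phase for the phenylsulfonyl member, 14.3 kcal/mol, is higher than that for the hydrogen member, 12.8 kcal/mol. As to the size of the gap, the blind forecast of 4.0 kcal/mol for the gap by which the hydrogen member would lie below the other, both barriers taken in electronic energy above the separated molecules at ωB97M-V/def2-TZVP//B3LYP-D3(BJ)/def2-SVP in the gas phase, came out 2.5 kcal/mol too large.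

What does the swap on C6 do to the barrier, read from one member to the other? The barrier in electronic energy above the separated molecules at ωB97M-V/def2-TZVP//B3LYP-D3(BJ)/def2-SVP in the gas phase of the phenylsulfonyl member lies 1.5 kcal/mol above that of the hydrogen member.

Now look inside each transition state. The changed group stands on C6. The bond to ask about next is C6-C3, then N1-C4. How far has each come? You need one definition here: by bond order is meant the Wiberg bond order in the IAO basis, at B3LYP-D3(BJ)/def2-SVP. The two members are about the same in the mean share of their change in bond order that the two forming bonds have made, the share of its change in bond order that C6-C3 has made, the share of its change in bond order that N1-C4 has made and the synchronicity, all at the transition state.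

Where on the path do the saddle points sit? The transition state is early in both members.

And where does the step end for each member? The reaction energy in electronic energy between the separate, relaxed molecules of the two sides at ωB97M-V/def2-TZVP//B3LYP-D3(BJ)/def2-SVP in the gas phase for the phenylsulfonyl member, -58.6 kcal/mol, is higher than that for the hydrogen member, -60.7 kcal/mol.

What about the barriers at the level that supplied the geometries? The barrier in electronic energy above the separated molecules at B3LYP-D3(BJ)/def2-SVP in the gas phase for the phenylsulfonyl member, 7.9 kcal/mol, is lower than that for the hydrogen member, 9.6 kcal/mol.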